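`CCCc1ccc(-[c:2]2[n:1][n:4][n:9](C)[n:3]2)cc1`

Two bonds have to break here, C2-N1 and N9-N4, and no new bond forms between atoms that were apart. Both lie in the one heterocycle of the reactant, `CCCc1ccc(-[c:2]2[n:1][n:4][n:9](C)[n:3]2)cc1`. That heterocycle is a tetrazole, a ring of five atoms: one carbon and four nitrogens. Read around the ring from its carbon, the atoms run C2, N1, N4, N9, N3, and N3 is bonded back to C2.

Two substituents sit on this ring. C2 carries a phenyl ring, and that phenyl ring bears a straight propyl chain in the position para to C2. N9 carries a methyl group. N1, N4 and N3 carry no substituent. N3 stands between the two substituted ring atoms, bonded to each of them.

The two breaks divide the five ring atoms into two fragments. N1 and N4, the adjacent unsubstituted pair, leave as dinitrogen, `[N:1]#[N:4]`, in which N4-N1 is drawn as a triple bond. C2, N3 and N9 stay connected in that order as an open chain, the nitrile imine `CCCc1ccc([C:2]#[N+:3][N-:9]C)cc1`. In this product C2-N3 is drawn as a triple bond, N3 bears a formal positive charge, and N9 bears a formal negative charge.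

The substituents keep their places. The phenyl ring, with its propyl chain still para, stays on C2 and now stands at the carbon end of the open chain. The methyl group stays on N9, at the nitrogen end. The phenyl ring is the one ring left in the products.

As drawn, this reaction is a loss of dinitrogen from a 2,5-disubstituted tetrazole to a nitrile imine; a card of that class is counted over 39 such reactions that we have computed ourselves, each with a path that joins its two ends; all of them have an acceptor group, an alkyl group or a substituted alkyl group as their varied group; the same holds of this reaction, which is not one of them. At ωB97M-V/def2-TZVP//B3LYP-D3(BJ)/def2-SVP in the gas phase, all energies are electronic; a barrier counts from the minimum at the reactant end of the path. The card's median barrier, 51.5 kcal/mol, serves as the estimate for this reaction; eight of ten of the card's barriers lie between 45.7 kcal/mol and 52.9 kcal/mol. The card's test on itself: each member is left out in turn and given the median of the others; the mean absolute error is 2.3 kcal/mol, and 79% of the estimates lie within two kcal/mol. Calculated, this reaction's barrier is 51.6 kcal/mol. This barrier lies inside the span in which eight of ten of the card's barriers lie. The estimate came out 0.1 kcal/mol too low, a miss smaller than the card's mean error of 2.3 kcal/mol. At the saddle point, for C2-N1 eight of ten of the card's reactions have 1.78 Å to 1.83 Å; their median, the estimate, is 1.81 Å, and the calculation gives 1.83 Å, 0.02 Å from it; for N9-N4 eight of ten of the card's reactions have 2.13 Å to 2.26 Å; their median, the estimate, is 2.16 Å, and the calculation gives 2.14 Å, 0.02 Å from it. The saddle point is late, judged by how far the bond changes have come.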